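Which end of `C#CCC` bonds to which end of `C=[N+](C)[N-]C(C)=O`, and how high is the barrier each way?

That is a good question to take slowly, and the drawing is the place to start. Look at the labelled partner `CC(=O)[N-:4][N+:2](C)=[CH2:1]`. C1 is a methylene end, doubly bonded to N2. N2 bears a methyl group and the formal positive charge. Next to it stands N4, with the formal negative charge and an acetyl group. Now look at the other partner, `CC[C:7]#[CH:5]`. C5 is the terminal carbon and carries one hydrogen, while C7 carries the ethyl group. C5 and C7 are joined by a triple bond.

Two ends meet two carbons, and there are two ways of pairing them. The path named substituted carbon at carbon runs as `CC(=O)[N-:4][N+:2](C)=[CH2:1].CC[C:7]#[CH:5]>>CC[C:7]1=[CH:5][N:4](C(C)=O)[N:2](C)[CH2:1]1`. Here C1-C7 forms and N4-C5 forms. The path named substituted carbon at nitrogen runs as `CC(=O)[N-:4][N+:2](C)=[CH2:1].CC[C:7]#[CH:5]>>CC[C:7]1=[CH:5][CH2:1][N:2](C)[N:4]1C(C)=O`. Here C1-C5 forms and N4-C7 forms. On both paths C1-N2 drops to a single bond and C7-C5 drops to a double bond. Each product, `CCC1=CN(C(C)=O)N(C)C1` on the one path and `CCC1=CCN(C)N1C(C)=O` on the other, holds a five-membered ring.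

Before any number, what could be guessed from the structures alone? The forecaster reasoned that the acetyl group on N4 would draw density away from that end. It reasoned that the filled orbital of the alkyne would do most of its bonding with an empty orbital concentrated on C1. The forecaster reasoned that the ethyl group on C7 would push density toward C5 and give the filled orbital its larger lobe there. Large lobe should meet large lobe, placing C5 on C1 and C7 on N4. The forecaster expected that the substituted carbon at nitrogen path would have the lower barrier.

Barriers are counted from the separated molecules; unless something else is named they are given in electronic energy, in the gas phase, at ωB97M-V/def2-TZVP//B3LYP-D3(BJ)/def2-SVP. On the two barriers, the blind forecast that the substituted carbon at nitrogen path would have the lower barrier does not hold: the barrier in electronic energy above the separated molecules at ωB97M-V/def2-TZVP//B3LYP-D3(BJ)/def2-SVP in the gas phase on the substituted carbon at carbon path, 14.2 kcal/mol, and that on the substituted carbon at nitrogen path, 13.3 kcal/mol, are about the same. The barrier in electronic energy above the separated molecules at ωB97M-V/def2-TZVP//B3LYP-D3(BJ)/def2-SVP in the gas phase of the substituted carbon at nitrogen path and that of the substituted carbon at carbon path lie 0.9 kcal/mol apart, which counts as about the same. The substituted carbon at nitrogen path and the substituted carbon at carbon path lie too close to name a winner.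

Let us now look inside the two transition states, one question at a time. Charges are IAO charges and bond orders are Wiberg bond orders in the IAO basis, at B3LYP-D3(BJ)/def2-SVP. The transition state is early in both paths. How far have the new bonds come? Taking C1-C7 and N4-C5 on one side and C1-C5 and N4-C7 on the other, the mean share of their change in bond order that the two forming bonds have made at the transition state of the substituted carbon at carbon path, 25%, and that at the transition state of the substituted carbon at nitrogen path, 26%, are about the same. How evenly do the two new bonds share the work? Here the quantity to read is the synchronicity, and the synchronicity at the transition state of the substituted carbon at carbon path, 0.86, is larger than that at the transition state of the substituted carbon at nitrogen path, 0.75.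

Where does the charge sit? Start with the nitrogen that receives an alkyne carbon, N4: the charge on N4 at the transition state of the substituted carbon at nitrogen path, -0.35 e, is more negative than that at the transition state of the substituted carbon at carbon path, -0.31 e. Then go to the carbons. The structure that joins C1 to C7 has a charge of -0.16 e on C1 at the transition state of the substituted carbon at carbon path, a charge of -0.08 e on C7 and a charge of -0.19 e on C5. The structure that joins C1 to C5 has a charge of -0.14 e on C1 at the transition state of the substituted carbon at nitrogen path, a charge of -0.28 e on C5 and a charge of 0.03 e on C7.

Both paths end at the products named above. For these two products, the reaction energy in electronic energy between the separate, relaxed molecules of the two sides at ωB97M-V/def2-TZVP//B3LYP-D3(BJ)/def2-SVP in the gas phase on the substituted carbon at carbon path, -62.5 kcal/mol, and that on the substituted carbon at nitrogen path, -63.2 kcal/mol, are about the same. One further pair of barriers remains for you to compare with the pair we began from. The path that forms C1-C7 has a 9.1 kcal/mol barrier in electronic energy above the separated molecules at B3LYP-D3(BJ)/def2-SVP in the gas phase on the substituted carbon at carbon path. The path that forms C1-C5 has an 8.1 kcal/mol barrier in electronic energy above the separated molecules at B3LYP-D3(BJ)/def2-SVP in the gas phase on the substituted carbon at nitrogen path.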